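Which bonds have to be made and broken in `CC(=O)N1[CH2:3][CH:7]=[C:9](Cc2ccccc2)[CH2:5]1>>CC(=O)n1[cH:3][cH:7][c:9](Cc2ccccc2)[cH:5]1.[H][H]`? H3-H5 forms, H3-C3 breaks and C5-H5 breaks. C3 and C5 both stand on the ring nitrogen, which also carries the acetyl group, and C9 carries the benzyl group. The five-membered ring stays closed on both sides of the equation. On the product side C3-C7 rises to a double bond, C9-C5 rises to a double bond, and C7-C9 drops to a single bond. The step drawn here, read from left to right, is a loss of dihydrogen from a five-membered ring (a 1,4-elimination across the ring).

What has to be known before a barrier for this step can be trusted as a number at all? One thing is where the structures come from. The saddle point and the minima on both sides were optimised at B3LYP-D3(BJ)/def2-SVP in gas phase, and every other level is a single point on those geometries. That leaves two open questions. How high is the barrier at the level of the geometry, and what do the single points give on the very same structures?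

Energies are given in electronic energy at B3LYP-D3(BJ)/def2-SVP in the gas phase and a barrier is counted from the reactant at its lowest located minimum, unless something else is named.

The step faces a 58.5 kcal/mol barrier at B3LYP-D3(BJ)/def2-SVP in the gas phase, in electronic energy, above the reactant at its lowest located minimum. What becomes of that figure when the structures are kept and the level is changed? The first single point returns a 60.0 kcal/mol barrier at B3LYP/def2-SVP//B3LYP-D3(BJ)/def2-SVP in the gas phase, in electronic energy, above the reactant at its lowest located minimum. The second brings a 63.9 kcal/mol barrier at M06-2X/6-31G(d)//B3LYP-D3(BJ)/def2-SVP in the gas phase, in electronic energy, above the reactant at its lowest located minimum. The third delivers a 63.0 kcal/mol barrier at ωB97X-D/def2-TZVP//B3LYP-D3(BJ)/def2-SVP in the gas phase, in electronic energy, above the reactant at its lowest located minimum.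

A sceptic also asks about the other end of the step: what separates the reactant from the two product molecules? The reaction as drawn carries a 16.7 kcal/mol reaction energy at B3LYP-D3(BJ)/def2-SVP in the gas phase, in electronic energy, between the separate, relaxed molecules of the two sides. The first single point returns a 15.0 kcal/mol reaction energy at B3LYP/def2-SVP//B3LYP-D3(BJ)/def2-SVP in the gas phase, in electronic energy, between the separate, relaxed molecules of the two sides. The second brings an 18.9 kcal/mol reaction energy at M06-2X/6-31G(d)//B3LYP-D3(BJ)/def2-SVP in the gas phase, in electronic energy, between the separate, relaxed molecules of the two sides. The third delivers an 18.9 kcal/mol reaction energy at ωB97X-D/def2-TZVP//B3LYP-D3(BJ)/def2-SVP in the gas phase, in electronic energy, between the separate, relaxed molecules of the two sides.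

Now the barriers once more, this time as gaps, level by level, since a reader needs the size and the direction of each. What does the dispersion term do to the barrier?

At B3LYP-D3(BJ)/def2-SVP, in electronic energy, the D3(BJ) dispersion term lowers the barrier, counted from the reactant at its lowest located minimum, by 1.5 kcal/mol.

And what is the gap between each of the remaining single points and the level of the geometry?

With B3LYP-D3(BJ)/def2-SVP as the reference, M06-2X/6-31G(d)//B3LYP-D3(BJ)/def2-SVP gives a barrier, counted from the reactant at its lowest located minimum, that is 5.4 kcal/mol higher, in electronic energy in the gas phase.

With B3LYP-D3(BJ)/def2-SVP as the reference, ωB97X-D/def2-TZVP//B3LYP-D3(BJ)/def2-SVP gives a barrier, counted from the reactant at its lowest located minimum, that is 4.5 kcal/mol higher, in electronic energy in the gas phase.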